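In the rearrangement `Brc1ccc(/[CH:5]=[CH:1]/[CH2:3][O:2][CH:8]=[CH2:4])cc1>>Brc1ccc([C@@H:5]([CH2:4][CH:8]=[O:2])[CH:1]=[CH2:3])cc1`, one bond has to be made, C4-C5, and one has to be broken, O2-C3. The two atoms of the new bond are not neighbours in the reactant: they stand at opposite ends of a chain that runs C4, C8, O2, C3, C1, C5. The reactant `[CH2:4]=[CH:8][O:2][CH2:3]/[CH:1]=[CH:5]/c1ccc(Br)cc1` is an ether. O2 carries C3, a methylene carbon, on one side, and on the other C8, the inner carbon of a vinyl group whose terminal methylene is C4. C3 is joined to C1, and C1 is joined by a double bond to C5, which carries the para-bromophenyl ring. That ring and its bromine stand outside the chain and keep their bonds throughout.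

Reading across to the product `[CH2:3]=[CH:1][C@H:5]([CH2:4][CH:8]=[O:2])c1ccc(Br)cc1`, four other bonds along the chain change order. C8-O2 rises to a double bond, and C8 becomes the carbon of an aldehyde group. C4-C8 drops to a single bond, and C4 ends as a methylene link between C5 and C8. C3-C1 rises to a double bond, so C1 and C3 make up a new vinyl group. C1-C5 drops to a single bond. C5 in the product carries four different substituents, a hydrogen, the bromophenyl ring, C1 and C4, so the product as drawn is a single enantiomer with C5 as its stereocentre. At the saddle point the reacting atoms form a ring of six atoms, a boat. How high does this saddle point stand on the path?

Energies are electronic, at B3LYP-D3(BJ)/def2-SVP; the barrier is counted from the minimum at the reactant end of the path; each number in a solvent rests on single points at the gas-phase geometries and is set against the gas phase; 0.5 kcal/mol or less counts as about the same. The calculation finds for this step a barrier of 30.5 kcal/mol in the gas phase. In the conductor-like model acetonitrile lowers the barrier by 1.5 kcal/mol and toluene lowers it by 0.8 kcal/mol. In SMD acetonitrile lowers the barrier by 0.9 kcal/mol and toluene lowers it by 0.5 kcal/mol: the second counts as about the same as in the gas phase. For acetonitrile SMD leaves the barrier 0.6 kcal/mol above the conductor-like model's, the larger of the two gaps between the models. By charge is meant the IAO charge. The labelled atoms are C1, C3, C4, C5, C8 and O2, the atoms of the chain from the vinyl terminus to the carbon bearing the bromophenyl ring, and the bonds that change at them are C4-C5, which forms, O2-C3, which breaks, C8-O2 and C3-C1, which rise to double bonds, and C4-C8 and C1-C5, which drop to single bonds. At the transition state the labelled atoms bear 0.18 e more charge, signs aside, than at the reactant end of the path. Take 100 steps computed alike whose labelled atoms bear over 0.10 e more charge, signs aside, at the transition state: acetonitrile in the conductor-like model lowers the barrier in 64 of them, leaves it about the same in 20 and raises it in 16; this step is among the 64 with the lower barrier; in SMD acetonitrile lowers this step's barrier.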